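`C[C@@:2]([CH3:7])([O-:1])[C:5](C1CC1)=[O:8]`

I start with what is drawn. C2 carries the alkoxide oxygen O1, the methyl group C7 and a second methyl group. Its neighbour C5 is a carbonyl carbon with O8, and it bears a cyclopropyl ring. The one negative charge sits on O1.

I write the step down: `C[C@@:2]([CH3:7])([O-:1])[C:5](C1CC1)=[O:8]>>C[C:2](=[O:1])[C@:5](C1CC1)([CH3:7])[O-:8]`.

The step drawn here, read from left to right, is an alpha-ketol rearrangement of an alkoxide, a carbon group passing from the carbinol carbon to the carbonyl carbon.

Now I read the changes off the two sides. C7-C5 forms. C2-C7 breaks. O1-C2 rises to a double bond. C5-O8 drops to a single bond. On the right, C2 is a ketone carbon bearing one methyl group. C5 now carries C7, the cyclopropyl ring and the alkoxide oxygen O8. Nothing leaves and nothing joins. One anion goes in and one anion comes out.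

How high should this climb be? The forecaster reasoned that methyl was a poor migrating group. It reasoned that methyl could not spread charge into an attached pi system. The forecaster pictured a bridged transition structure with the methyl straddling both carbons. It expected that bridge to be electron-poor. Against that, the forecaster argued for the push of a developed anion. It thought the polarized carbonyl would help as well. The forecaster concluded that the shift should run in one motion.

And where should the step end? The forecaster judged that the cyclopropyl ring stabilized the ketone of the reactant. It judged the loss of that conjugation to be a small penalty. It thought the two alkoxide environments were comparable. The forecaster concluded that the step should be close to thermoneutral and on the uphill side.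

I turn to the calculation now. Energies are given in electronic energy at ωB97M-V/def2-TZVP//B3LYP-D3(BJ)/ma-def2-SVP (with p functions on hydrogen) in a conductor-like polarizable continuum model of water, unless something else is named, and a barrier is counted from the reactant at its lowest located minimum; the geometries were optimised in that medium too.

The saddle point stands at a barrier of 25.1 kcal/mol in electronic energy above the reactant at its lowest located minimum at ωB97M-V/def2-TZVP//B3LYP-D3(BJ)/ma-def2-SVP (with p functions on hydrogen) in a conductor-like polarizable continuum model of water. The blind forecast of 19.0 kcal/mol for the barrier in electronic energy above the reactant at its lowest located minimum at ωB97M-V/def2-TZVP//B3LYP-D3(BJ)/ma-def2-SVP (with p functions on hydrogen) in a conductor-like polarizable continuum model of water lies 6.1 kcal/mol under the calculated value.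

That was the bare electronic energy. I walk through the other kinds one at a time. Zero-point energy comes first, and I write down a barrier of 22.8 kcal/mol in electronic energy with zero-point energy above the reactant at its lowest located minimum at ωB97M-V/def2-TZVP//B3LYP-D3(BJ)/ma-def2-SVP (with p functions on hydrogen) in a conductor-like polarizable continuum model of water. Enthalpy gives a barrier of 23.0 kcal/mol in enthalpy above the reactant at its lowest located minimum at ωB97M-V/def2-TZVP//B3LYP-D3(BJ)/ma-def2-SVP (with p functions on hydrogen) in a conductor-like polarizable continuum model of water. Free energy gives a barrier of 22.7 kcal/mol in free energy (harmonic, 1 atm) above the reactant at its lowest located minimum at ωB97M-V/def2-TZVP//B3LYP-D3(BJ)/ma-def2-SVP (with p functions on hydrogen) in a conductor-like polarizable continuum model of water. With the low modes treated, I have a barrier of 22.5 kcal/mol in free energy (low modes after Grimme, 1 atm) above the reactant at its lowest located minimum at ωB97M-V/def2-TZVP//B3LYP-D3(BJ)/ma-def2-SVP (with p functions on hydrogen) in a conductor-like polarizable continuum model of water.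

The standard state of a free energy of a dissolved species is the reference pressure or concentration at which that free energy is quoted. Changing it, I write down a barrier of 22.7 kcal/mol in free energy (harmonic, 1 M) above the reactant at its lowest located minimum at ωB97M-V/def2-TZVP//B3LYP-D3(BJ)/ma-def2-SVP (with p functions on hydrogen) in a conductor-like polarizable continuum model of water. With the low modes treated as well, I have a barrier of 22.5 kcal/mol in free energy (low modes after Grimme, 1 M) above the reactant at its lowest located minimum at ωB97M-V/def2-TZVP//B3LYP-D3(BJ)/ma-def2-SVP (with p functions on hydrogen) in a conductor-like polarizable continuum model of water.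

I also want one shift at the level of the geometry. Going from electronic energy to free energy (low modes after Grimme, 1 atm) at B3LYP-D3(BJ)/ma-def2-SVP (with p functions on hydrogen) in a conductor-like polarizable continuum model of water lowers the barrier, counted from the reactant at its lowest located minimum, by 2.6 kcal/mol.

Now I keep the same geometries and change the level. With the saddle point and the minima on both sides kept as optimised at B3LYP-D3(BJ)/ma-def2-SVP (with p functions on hydrogen), the barrier in electronic energy above the reactant at its lowest located minimum in a conductor-like polarizable continuum model of water comes to 23.3 kcal/mol at B3LYP-D3(BJ)/ma-def2-SVP (with p functions on hydrogen), 21.4 kcal/mol at B3LYP-D3(BJ)/def2-TZVP, 22.6 kcal/mol at PBE0-D3(BJ)/def2-TZVP, 24.9 kcal/mol at ωB97X-D/def2-TZVP and 25.1 kcal/mol at ωB97M-V/def2-TZVP.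

Last, where does the step lead? The step has a reaction energy of 1.9 kcal/mol in electronic energy between the minima at the two ends of the path at ωB97M-V/def2-TZVP//B3LYP-D3(BJ)/ma-def2-SVP (with p functions on hydrogen) in a conductor-like polarizable continuum model of water. The step also has a reaction energy of 2.9 kcal/mol in electronic energy between the minima at the two ends of the path at B3LYP-D3(BJ)/ma-def2-SVP (with p functions on hydrogen) in a conductor-like polarizable continuum model of water. I also find a reaction energy of 1.4 kcal/mol in electronic energy between the separate, relaxed molecules of the two sides at ωB97M-V/def2-TZVP//B3LYP-D3(BJ)/ma-def2-SVP (with p functions on hydrogen) in a conductor-like polarizable continuum model of water. The blind forecast of 3.0 kcal/mol for the reaction energy in electronic energy between the separate, relaxed molecules of the two sides at ωB97M-V/def2-TZVP//B3LYP-D3(BJ)/ma-def2-SVP (with p functions on hydrogen) in a conductor-like polarizable continuum model of water lies 1.6 kcal/mol over the calculated value and counts as a hit.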